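In the step `C[NH:5][CH:2]1CN=[CH:4][O:1]1>>C[NH:5]/[CH:4]=N\C[CH:2]=[O:1]`, which bonds change between which atoms, and how far is the barrier of a step of this kind corrected? The ring in which the bonds change holds four reacting atoms at the saddle point: N5, C4, O1 and C2. In this step, as in every member of its class, a carbon-nitrogen bond forms, a carbon-nitrogen bond breaks, a carbon-oxygen bond breaks and a carbon-oxygen single bond becomes a double bond; the members are steps that start from one molecule, all from two public data sets and recomputed here. For the class it counts which bonds change and which of them share an atom, nothing else in the molecule; no member has more than 10 non-hydrogen atoms. The reactant is a five-membered ring of O1, C2, a methylene carbon, a ring nitrogen and C4. C4 bears one hydrogen and is joined by a single bond to O1 and by a double bond to the ring nitrogen. C2 bears one hydrogen and lies between O1 and the methylene carbon. Outside the ring, C2 carries the methylamino group through N5, and N5 bears one hydrogen and the methyl group. In the step, N5-C4 forms, C4-O1 and C2-N5 break, and C2-O1 rises to a double bond. The break of C4-O1 opens the ring. The product is an open chain. C2 is now the carbon of an aldehyde group at one end, with O1 doubly bonded to it, and C4 now bears N5, a hydrogen and the double bond to the nitrogen that links it through the methylene carbon to C2. The two barriers are taken from the minimum at the reactant end of the path; one level serves throughout, B3LYP-D3(BJ)/def2-SVP in the gas phase, for geometries and harmonic frequencies too; in this class one molecule passes through the saddle point. A barrier with zero-point energy is the electronic barrier plus the change in the energy that vibrations retain at absolute zero. The electronic barrier of this step, 66.2 kcal/mol, becomes 64.1 kcal/mol with zero-point energy: the correction amounts to -2.1 kcal/mol. 123 steps of the class are counted: their median correction is -1.9 kcal/mol, and four of five run from -2.9 kcal/mol to -1.2 kcal/mol; this step's correction lies inside that range. A margin of 1.0 kcal/mol around the electronic barrier less 1.9 kcal/mol took in at least four in five of these steps: keep it for a further step. What the median correction gives here, 64.3 kcal/mol, misses the computed 64.1 kcal/mol by 0.2 kcal/mol: inside the margin.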